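`COC(OC)[C:2](=O)[O:6]/[C:7](C)=[CH:8]\[C:4](C(F)(F)F)=[O:9]`

The drawn reactant carries a dimethoxyacetyl group whose carbonyl carbon C2 is bonded to O6. O6 sits on C7, which also bears a methyl group and is double-bonded to C8. C8 is joined to C4, which bears a trifluoromethyl group and the ketone oxygen O9. The reaction as drawn is `COC(OC)[C:2](=O)[O:6]/[C:7](C)=[CH:8]\[C:4](C(F)(F)F)=[O:9]>>COC(OC)[C:2](=O)[O:9]/[C:4](C(F)(F)F)=[CH:8]\[C:7](C)=[O:6]`. The step drawn here, read from left to right, is a 1,5-shift of an acyl group between the two oxygens of an enol ester of a 1,3-dicarbonyl compound. O9-C2 forms and O6-C2 breaks in the same step. C4-C8 and C7-O6 rise to double bonds, while O9-C4 and C8-C7 drop to single bonds.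

The forecaster pictured one closed transition state with C2 partially bonded to both oxygens. The trifluoromethyl group should weaken O9 as a donor toward C2, and that should push the barrier up somewhat. The forecaster reasoned that a carbonyl beside a trifluoromethyl group is less stable than one beside a methyl group. Moving the carbonyl from C4 to C7 should therefore relieve destabilisation, and the product was expected to lie below the reactant. The drive should stay small because both sides would remain conjugated enol esters of one skeleton.

One convention applies to the energies: the level is ωB97M-V/def2-TZVP//B3LYP-D3(BJ)/def2-SVP in the gas phase and the energies are given in electronic energy, unless something else is named; a barrier is counted from the reactant at its lowest located minimum. The calculation gives a barrier in electronic energy above the reactant at its lowest located minimum at ωB97M-V/def2-TZVP//B3LYP-D3(BJ)/def2-SVP in the gas phase that comes to 14.2 kcal/mol. On the height of the saddle point, the blind forecast of 29.0 kcal/mol for the barrier in electronic energy above the reactant at its lowest located minimum at ωB97M-V/def2-TZVP//B3LYP-D3(BJ)/def2-SVP in the gas phase was 14.8 kcal/mol too high.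

Adding vibrational terms gives the next quantity, a barrier in electronic energy with zero-point energy above the reactant at its lowest located minimum at ωB97M-V/def2-TZVP//B3LYP-D3(BJ)/def2-SVP in the gas phase that comes to 13.6 kcal/mol. Going from electronic energy to electronic energy with zero-point energy at B3LYP-D3(BJ)/def2-SVP in the gas phase moves the barrier, counted from the reactant at its lowest located minimum, by 0.5 kcal/mol, which counts as about the same. The enthalpy scale shows a barrier in enthalpy above the reactant at its lowest located minimum at ωB97M-V/def2-TZVP//B3LYP-D3(BJ)/def2-SVP in the gas phase that comes to 13.1 kcal/mol. The harmonic treatment of free energy gives a barrier in free energy (harmonic, 1 atm) above the reactant at its lowest located minimum at ωB97M-V/def2-TZVP//B3LYP-D3(BJ)/def2-SVP in the gas phase that comes to 15.9 kcal/mol. Going from electronic energy to free energy (harmonic, 1 atm) at B3LYP-D3(BJ)/def2-SVP in the gas phase raises the barrier, counted from the reactant at its lowest located minimum, by 1.8 kcal/mol.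

The treatment of low modes after Grimme places the entropy of each vibration between that of a harmonic oscillator and that of a free rotor, the closer to the rotor the softer the vibration, while zero-point energy and enthalpy stay harmonic. This treatment yields a barrier in free energy (low modes after Grimme, 1 atm) above the reactant at its lowest located minimum at ωB97M-V/def2-TZVP//B3LYP-D3(BJ)/def2-SVP in the gas phase that comes to 15.0 kcal/mol. Going from electronic energy to free energy (low modes after Grimme, 1 atm) at B3LYP-D3(BJ)/def2-SVP in the gas phase moves the barrier, counted from the reactant at its lowest located minimum, by 0.9 kcal/mol, which counts as about the same. With the other standard state, the harmonic treatment yields a barrier in free energy (harmonic, 1 M) above the reactant at its lowest located minimum at ωB97M-V/def2-TZVP//B3LYP-D3(BJ)/def2-SVP in the gas phase that comes to 15.9 kcal/mol. The same standard state with treated low modes yields a barrier in free energy (low modes after Grimme, 1 M) above the reactant at its lowest located minimum at ωB97M-V/def2-TZVP//B3LYP-D3(BJ)/def2-SVP in the gas phase that comes to 15.0 kcal/mol.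

The step ends with a -2.3 kcal/mol reaction energy in electronic energy between the minima at the two ends of the path at ωB97M-V/def2-TZVP//B3LYP-D3(BJ)/def2-SVP in the gas phase. The optimisation level shows a -1.2 kcal/mol reaction energy in electronic energy between the minima at the two ends of the path at B3LYP-D3(BJ)/def2-SVP in the gas phase. The separated species show a -0.8 kcal/mol reaction energy in electronic energy between the separate, relaxed molecules of the two sides at ωB97M-V/def2-TZVP//B3LYP-D3(BJ)/def2-SVP in the gas phase. The blind forecast of -3.0 kcal/mol for the reaction energy in electronic energy between the separate, relaxed molecules of the two sides at ωB97M-V/def2-TZVP//B3LYP-D3(BJ)/def2-SVP in the gas phase was 2.2 kcal/mol too low.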